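`Fc1c(F)c(F)c([C:10]2=[CH:5][CH2:9][CH:11]=[CH:1][CH2:4]2)c(F)c1F>>Fc1c(F)c(F)c(-[c:10]2[cH:5][cH:9][cH:11][cH:1][cH:4]2)c(F)c1F.[H][H]`

`F[C:10]1=[CH:5][CH2:9][CH:11]=[CH:1][CH2:4]1>>F[c:10]1[cH:5][cH:9][cH:11][cH:1][cH:4]1.[H][H]`

Each of the two reactions drawn here, read from left to right, is a loss of dihydrogen from a cyclohexa-1,4-diene to an arene.

One change separates the two drawings: the group on C10. The pentafluorophenyl member has a pentafluorophenyl ring there, attached through one ring carbon, with fluorine on each of the other five carbons of that ring. The fluoro member has a single fluorine atom there. Everything else carries over, labels included.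

Note on the reactants: each has a six-membered carbon ring with two double bonds in it. Walking round the ring gives C10, C5, C9, C11, C1, C4 and back to C10. C5-C10 and C1-C11 are the drawn double bonds. C9 and C4 are the two methylene carbons, opposite each other, with H9 on C9 and H4 on C4, plus a second hydrogen on each that stays put.

Bond changes, the same for both members: H9-C9 breaks, C4-H4 breaks, and H9-H4 forms. That makes two bonds broken and one formed.

Where the group sits: C10 holds no hydrogen and is in none of those three bonds. It is bonded directly to C4, so the group stands next to an atom that loses a bond. C9 is across the ring from C4.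

Products: the pentafluorophenyl member gives a biaryl, a phenyl ring joined at C10 to the pentafluorophenyl ring. The fluoro member gives fluorobenzene. Each also gives dihydrogen, made of H9 and H4.

Two barriers that lie 1.0 kcal/mol or less apart count as too close to call; no structure is optimised anew for either level: the geometries are those of B3LYP-D3(BJ)/def2-SVP; the zero of both barriers is the reactant at its lowest located minimum; the kind of energy and the medium stay the same throughout: electronic energy, in the gas phase.

The barriers at B3LYP-D3(BJ)/def2-SVP are 45.9 kcal/mol for the pentafluorophenyl member and 50.2 kcal/mol for the fluoro member, a gap of 4.3 kcal/mol with the pentafluorophenyl member as the lower.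

At B3LYP-D3(BJ)/def2-TZVP the barrier is 46.5 kcal/mol for the pentafluorophenyl member and 50.9 kcal/mol for the fluoro member; between the two lies a gap of 4.4 kcal/mol, the pentafluorophenyl member being the lower.

Going from B3LYP-D3(BJ)/def2-SVP to B3LYP-D3(BJ)/def2-TZVP, the barrier of the pentafluorophenyl member moves by +0.6 kcal/mol, that of the fluoro member by +0.7 kcal/mol; the fluoro member's barrier less the pentafluorophenyl member's makes a gap of +4.3 kcal/mol before the change and of +4.4 kcal/mol after, a move of 0.1 kcal/mol.

Among 107 counted pairs that 71 reactions of the class form, the sizes of the moves have these medians: 0.4 kcal/mol for a barrier, 0.1 kcal/mol for a gap; for eight of ten gaps the move is 0.4 kcal/mol or less; the order that is called at B3LYP-D3(BJ)/def2-SVP, in 45 pairs, stands at B3LYP-D3(BJ)/def2-TZVP in 41, is turned round in none and is too close to call in 4; this pair is one of those counted.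

Turning to a further pair of the class, carry the gap over from B3LYP-D3(BJ)/def2-SVP to B3LYP-D3(BJ)/def2-TZVP unchanged and allow 0.4 kcal/mol, which covers eight cases of ten; a barrier by itself moves by 0.4 kcal/mol in the median, at least twice as far as a gap (0.1 kcal/mol); none of these numbers says how accurate either level is.

This pair's gap moves by 0.1 kcal/mol, within the 0.4 kcal/mol that eight of ten keep; and the order stands: the lower barrier is the pentafluorophenyl member's at B3LYP-D3(BJ)/def2-SVP and at B3LYP-D3(BJ)/def2-TZVP.

How often such an estimate holds was counted on some computed cases of the class; for further cases it may hold less often.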